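Read this reaction with me, and watch the groups on and next to the reacting atoms as you go: `CC(=O)OC[C:8](=[O:9])[N-:4][N+:2]#[C:1]c1ccccc1>>CC(=O)OC[c:8]1[o:9][c:1](-c2ccccc2)[n:2][n:4]1`. As drawn, from left to right, this step is a ring closure of an N-acyl nitrile imine to a 1,3,4-oxadiazole.

What do you see at the phenyl end of the reactant? C1 carries the phenyl ring, and C1 is joined to N2 by a triple bond. N2 bears a formal positive charge. N2 is bonded to N4, and N4 bears a formal negative charge. So the two charges stand on neighbouring nitrogens, in a chain of three atoms: C1, N2, N4. Next to N4 stands C8, the carbon of a carbonyl group, with O9 doubly bonded to it. What else does C8 carry? A methylene group, and that methylene holds the oxygen of an acetate ester. The ester group and the phenyl ring are drawn the same on both sides of the arrow.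

Now follow the atoms along the reactant: O9, C8, N4, N2, C1. That is a chain of five atoms, and O9 and C1 are its two ends, so a bond between them closes a ring. Which bond is new, then? C1-O9 forms. One bond forms and none breaks, and the product holds the same atoms as the reactant. What becomes of the bonds already in the chain? C8-O9 drops to a single bond. C1-N2 goes from a triple bond to a double bond. N4-C8 rises to a double bond.

The product has a new five-membered ring and carries no formal charges. In that ring C1 now bears O9, N2 and the phenyl ring, while C8 bears O9, N4 and the methylene of the ester side chain.

Both barriers count from the reactant at its lowest located minimum, at B3LYP-D3(BJ)/def2-SVP, with geometries and harmonic frequencies of that level, as an ideal gas at 298.15 K and 1 atm; in this class one molecule passes through the saddle point. A Gibbs free energy of activation adds to the electronic barrier the changes in zero-point energy, thermal enthalpy and, times minus the temperature, entropy. 7.1 kcal/mol in electronic energy, 8.2 kcal/mol in free energy: a correction of +1.1 kcal/mol. One molecule keeps its translation and nearly all its rotation: the entropy term alone comes to +2.0 kcal/mol. Four in five of 97 counted reactions of the class show a correction from +0.4 kcal/mol to +1.4 kcal/mol, median +0.8 kcal/mol; here it lies inside that range. Among these reactions a correction of +0.8 kcal/mol brought the electronic barrier to the one in free energy, within a margin of 0.6 kcal/mol, in at least four cases in five. Here: 7.1 kcal/mol plus 0.8 kcal/mol makes 7.9 kcal/mol, against 8.2 kcal/mol computed: 0.3 kcal/mol apart, inside the margin.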